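The step `Fc1cccc([CH:5]=[CH2:4])c1.C[C:7](=[O:1])[O:6][OH:3]>>Fc1cccc([C@@H:5]2[CH2:4][O:3]2)c1.C[C:7]([OH:1])=[O:6]` has to make C4-O3, C5-O3 and H3-O1 and to break O3-H3 and O3-O6. The step drawn here, read from left to right, is an epoxidation of an alkene by a peracid (the Prilezhaev reaction). The alkene, `[CH2:4]=[CH:5]c1cccc(F)c1`, is a styrene: its benzene ring carries a vinyl group and, meta to that group, a fluorine atom. C5 is the vinyl carbon attached to the ring and bears one hydrogen; C4 is the terminal methylene end and bears two hydrogens. Neither alkene carbon carries any other substituent. The oxidant, `C[C:7](=[O:1])[O:6][OH:3]`, is peroxyacetic acid. Its C7 bears a methyl group, O1 by a double bond and O6 by a single bond. O6 is the inner peroxide oxygen and O3 the outer one, and O3 carries the acidic hydrogen, H3. The oxygen delivered to the alkene is O3, which parts from O6 when O3-O6 breaks. H3 passes from O3 to O1 within the atoms of the peracid: O3-H3 breaks and H3-O1 forms. At C7 the two carbon-oxygen bonds exchange their drawn orders: C7-O1 drops to a single bond and O6-C7 rises to a double bond. C4-C5 drops to a single bond. New in `Fc1cccc([C@@H:5]2[CH2:4][O:3]2)c1` is a three-membered ring of C4, C5 and O3; C5 now bears the aryl ring, one hydrogen and O3 and is a stereocentre, drawn as one enantiomer, while C4 bears two hydrogens and O3. The other product, `C[C:7](=[O:6])[OH:1]`, is acetic acid, with the former H3 on O1 and with O6 as its carbonyl oxygen. Geometries from B3LYP-D3(BJ)/def2-SVP; on them electronic energies in the gas phase, barriers from the separated molecules. This step's barrier is 12.9 kcal/mol at B3LYP-D3(BJ)/def2-SVP and 13.9 kcal/mol at B3LYP-D3(BJ)/def2-TZVP: it moves by +1.0 kcal/mol. Its class, 149 steps computed alike, has a median of +1.9 kcal/mol for that change, with eight of ten from +0.8 kcal/mol to +3.1 kcal/mol: this step lies inside that span. The barrier at B3LYP-D3(BJ)/def2-SVP with the class's median added came within 1.2 kcal/mol of the barrier at B3LYP-D3(BJ)/def2-TZVP in eight of ten or more of these steps: allow for as much on a next step of the class. For this step the sum is 14.8 kcal/mol and the barrier at B3LYP-D3(BJ)/def2-TZVP 13.9 kcal/mol: 0.9 kcal/mol apart, within the allowance.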